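`Cl/[CH:7]=[CH:9]/[CH:8]=[CH2:3].COC(=O)[C:5](F)=[CH2:4]`

The single change is one atom: the fluorine on C5 of `[CH2:4]=[C:5](F)C(=O)OC` becomes the chlorine on C5 of `[CH2:4]=[C:5](Cl)C(=O)OC`. The ester group stays on C5 in both reactions, and the partner is the same diene, `[CH2:3]=[CH:8]/[CH:9]=[CH:7]/Cl`, with its own chlorine on C7.

Two bonds have to form. C3-C4 forms between the two methylene ends, and C7-C5 forms between the chlorine-carrying end of the diene and the carbon with the varied group. In the same step C8-C9 rises to a double bond, while C9-C7, C3-C8 and C4-C5 each drop to a single bond. The ring that closes has six atoms. The varied atom therefore sits directly on an atom that gains a bond. What does the exchange do to the barrier? What happens at C5 and at the other reacting atoms? And where does the step end?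

Take the barrier now. Energies are given in electronic energy at ωB97M-V/def2-TZVP//B3LYP-D3(BJ)/def2-SVP in the gas phase, unless something else is named, and a barrier is counted from the separated molecules. In the calculation, going from the fluoro member to the chloro member lowers the barrier in electronic energy above the separated molecules at ωB97M-V/def2-TZVP//B3LYP-D3(BJ)/def2-SVP in the gas phase by 1.9 kcal/mol, from 18.3 kcal/mol to 16.4 kcal/mol.

Next comes the transition state of each member, with a ring of six reacting atoms, exo in both, and in both with the ester carbonyl group s-cis to the reacting double bond beside it. By bond order is meant the Wiberg bond order in the IAO basis, by charge the IAO charge, at B3LYP-D3(BJ)/def2-SVP. The varied group stands on C5. The bond to ask about next is C7-C5, and beside it C3-C4. Which of the two has come further in each member? The calculation finds that at the transition state of the fluoro member, C3-C4 is further along than C7-C5, and at the transition state of the chloro member, C7-C5 is less advanced than C3-C4.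

How far along the path does the saddle point stand? The transition state is early in both members. Setting the two members side by side, the two members are about the same in the share of its change in bond order that C3-C4 has made, the share of its change in bond order that C7-C5 has made, the charge on C3 and the charge on C7, all at the transition state.

What charge sits on the carbon that carries the varied group? The charge on C5 at the transition state of the fluoro member, 0.22 e, is more positive than that at the transition state of the chloro member, -0.08 e. At its neighbour in the reacting double bond, the charge on C4 at the transition state of the chloro member, -0.24 e, is more positive than that at the transition state of the fluoro member, -0.28 e.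

Where does the step end? For the finished ring, the reaction energy in electronic energy between the separate, relaxed molecules of the two sides at ωB97M-V/def2-TZVP//B3LYP-D3(BJ)/def2-SVP in the gas phase for the fluoro member, -47.4 kcal/mol, and that for the chloro member, -47.6 kcal/mol, are about the same.

One question remains: how does the pair look with the method used for the geometries? In that comparison, the barrier in electronic energy above the separated molecules at B3LYP-D3(BJ)/def2-SVP in the gas phase for the fluoro member, 10.7 kcal/mol, is higher than that for the chloro member, 8.2 kcal/mol.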